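To be made in `CC(=O)N(O)[C:8](C)=[O:2].[CH4:9]>>CC(=O)N(O)[C:8](C)([OH:2])[CH3:9]` are the bonds C8-C9 and O2-H9, and to be broken is the bond C9-H9. A class means here the same pattern of bonds that form, break or change their order, between the same elements; its members are steps of two public data sets, computed anew. The first molecule, `CC(=O)N(O)[C:8](C)=[O:2]`, is built around one nitrogen atom, and that nitrogen carries three substituents: a hydroxyl group and two acetyl groups. One of these acetyl groups is the reacting one. Its carbonyl carbon is C8 and its carbonyl oxygen is O2, and C8 also bears a methyl group and the nitrogen. The other acetyl group and the hydroxyl group on nitrogen stand outside the bonds that change, and they appear unaltered on the product side. The second molecule, `[CH4:9]`, is methane. Its carbon is C9, and H9 is one of the four hydrogens on that carbon; the other three stay on C9. Methane holds only carbon-hydrogen bonds, and C9-H9 is the one that breaks. The two atoms of that bond go to the two ends of the carbonyl group: C9 to C8, and H9 to O2. The C8-O2 bond drops to a single bond. At the saddle point the reacting atoms C8, C9, H9 and O2 form a ring of four atoms. In the product, `CC(=O)N(O)[C:8](C)([CH3:9])[OH:2]`, C8 bears four single bonds: to the nitrogen, to the oxygen O2 of a new hydroxyl group, and to two methyl groups, one of them the new one built on C9. On geometries from B3LYP-D3(BJ)/def2-SVP throughout: electronic energies in the gas phase, with barriers from the separated molecules. From M06-2X/def2-TZVP to ωB97M-V/def2-TZVP this step's barrier goes from 81.0 kcal/mol to 81.6 kcal/mol: by +0.6 kcal/mol. That move has a median of +0.6 kcal/mol in its class (89 steps computed alike) and runs from -0.9 kcal/mol to +1.2 kcal/mol in eight of ten: this step lies inside that span. A next step of this class computed alike: its barrier at M06-2X/def2-TZVP plus the class's median, give or take 1.5 kcal/mol, is what to expect at ωB97M-V/def2-TZVP: it held in eight of ten or more of these steps. On this step itself 81.0 kcal/mol with the median added gives 81.6 kcal/mol, 0.0 kcal/mol from the 81.6 kcal/mol at ωB97M-V/def2-TZVP: within that allowance; without the median added the miss is 0.6 kcal/mol; this step is one of the 89 steps counted.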